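`FC(F)(F)[C:10](/[CH:11]=[CH:9]\[CH:2]=[CH:1]/[CH3:7])=[CH:4]\F`

Let us look first at what sits on the reacting atoms. C7 is a methyl carbon at one end of the chain, bonded to C1. C4 at the other end carries a fluorine and a hydrogen, and its neighbour C10 carries the trifluoromethyl group. We write the step across the board: `FC(F)(F)[C:10](/[CH:11]=[CH:9]\[CH:2]=[CH:1]/[CH3:7])=[CH:4]\F>>FC(F)(F)/[C:10](=[CH:11]/[CH:9]=[CH:2]\[CH:1]=[CH2:7])[CH2:4]F`. The step drawn here, read from left to right, is a [1,7]-sigmatropic hydrogen shift. We see H7 travel from C7 to C4: H7-C7 breaks and H7-C4 forms. In the same step, C7-C1, C2-C9 and C11-C10 each rise to a double bond, while C1-C2, C9-C11 and C10-C4 each drop to a single bond.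

How high should this climb be, judging from the drawing alone? The forecaster pictured a twisted helical passage for the hydrogen, which would keep the barrier up. The forecaster reasoned that the allylic carbon-hydrogen bond at C7 would be relatively weak, and that this should help. The forecaster argued that the trifluoromethyl group and the fluorine would draw electron density from the accepting end, so C4 should be a poorer acceptor of hydrogen. The forecaster reasoned that the product would pay for trading a methyl-substituted internal double bond for a terminal vinyl group. It thought the move of the fluorine from a vinylic carbon to a saturated one would be neutral or slightly unfavorable. The forecaster concluded that the step should cost energy overall.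

For the energies, barriers are counted from the reactant at its lowest located minimum; unless something else is named they are given in electronic energy, in the gas phase, at ωB97M-V/def2-TZVP//B3LYP-D3(BJ)/def2-SVP. The calculation gives a barrier of 25.1 kcal/mol in electronic energy above the reactant at its lowest located minimum at ωB97M-V/def2-TZVP//B3LYP-D3(BJ)/def2-SVP in the gas phase. For the climb itself, the blind forecast of 27.0 kcal/mol for the barrier in electronic energy above the reactant at its lowest located minimum at ωB97M-V/def2-TZVP//B3LYP-D3(BJ)/def2-SVP in the gas phase came out 1.9 kcal/mol too high, which counts as a hit.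

We now step through the kinds of energy, beginning from that bare electronic number. Adding zero-point energy, we have a barrier of 22.6 kcal/mol in electronic energy with zero-point energy above the reactant at its lowest located minimum at ωB97M-V/def2-TZVP//B3LYP-D3(BJ)/def2-SVP in the gas phase. Enthalpy comes next, with a barrier of 21.7 kcal/mol in enthalpy above the reactant at its lowest located minimum at ωB97M-V/def2-TZVP//B3LYP-D3(BJ)/def2-SVP in the gas phase. Free energy puts us at a barrier of 24.9 kcal/mol in free energy (harmonic, 1 atm) above the reactant at its lowest located minimum at ωB97M-V/def2-TZVP//B3LYP-D3(BJ)/def2-SVP in the gas phase. Changing the standard state, we write a barrier of 24.9 kcal/mol in free energy (harmonic, 1 M) above the reactant at its lowest located minimum at ωB97M-V/def2-TZVP//B3LYP-D3(BJ)/def2-SVP in the gas phase. The treatment of low modes after Grimme places the entropy of each vibration between that of a harmonic oscillator and that of a free rotor, the softer the vibration the closer to the rotor, while zero-point energy and enthalpy stay harmonic. With that treatment we reach a barrier of 24.1 kcal/mol in free energy (low modes after Grimme, 1 atm) above the reactant at its lowest located minimum at ωB97M-V/def2-TZVP//B3LYP-D3(BJ)/def2-SVP in the gas phase. Its partner at the other standard state is a barrier of 24.1 kcal/mol in free energy (low modes after Grimme, 1 M) above the reactant at its lowest located minimum at ωB97M-V/def2-TZVP//B3LYP-D3(BJ)/def2-SVP in the gas phase.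

Now we keep the structures and change the level. Keeping the structures of the saddle point and of the minima on both sides as B3LYP-D3(BJ)/def2-SVP gave them, the barrier in electronic energy above the reactant at its lowest located minimum in the gas phase is 19.4 kcal/mol at B3LYP-D3(BJ)/def2-SVP, 22.7 kcal/mol at M06-2X/6-311+G(d,p), 21.4 kcal/mol at ωB97X-D/def2-SVP, 22.9 kcal/mol at ωB97X-D/def2-TZVP and 25.1 kcal/mol at ωB97M-V/def2-TZVP. We note that in electronic energy in the gas phase, the change from B3LYP-D3(BJ)/def2-SVP to M06-2X/6-311+G(d,p)//B3LYP-D3(BJ)/def2-SVP raises the barrier, counted from the reactant at its lowest located minimum, by 3.3 kcal/mol. Likewise, in electronic energy in the gas phase, the change from B3LYP-D3(BJ)/def2-SVP to ωB97X-D/def2-SVP//B3LYP-D3(BJ)/def2-SVP raises the barrier, counted from the reactant at its lowest located minimum, by 2.0 kcal/mol. And in electronic energy in the gas phase, the change from B3LYP-D3(BJ)/def2-SVP to ωB97X-D/def2-TZVP//B3LYP-D3(BJ)/def2-SVP raises the barrier, counted from the reactant at its lowest located minimum, by 3.5 kcal/mol.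

That leaves the place where the step leads. The path ends with a 1.7 kcal/mol reaction energy in electronic energy between the minima at the two ends of the path at ωB97M-V/def2-TZVP//B3LYP-D3(BJ)/def2-SVP in the gas phase. We also have a 2.8 kcal/mol reaction energy in electronic energy between the minima at the two ends of the path at B3LYP-D3(BJ)/def2-SVP in the gas phase. We then write a -4.9 kcal/mol reaction energy in electronic energy between the separate, relaxed molecules of the two sides at ωB97M-V/def2-TZVP//B3LYP-D3(BJ)/def2-SVP in the gas phase. The blind forecast of 3.0 kcal/mol for the reaction energy in electronic energy between the separate, relaxed molecules of the two sides at ωB97M-V/def2-TZVP//B3LYP-D3(BJ)/def2-SVP in the gas phase came out 7.9 kcal/mol too high.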